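I read the groups off the drawing. In `CS[C:7](C)=[CH2:3]`, C7 carries a methyl and a methylthio group, and C3 is a bare methylene end. In `CC(=O)[C:7](C)=[CH2:3]`, C7 carries the same methyl and an acetyl group. C3 is again a bare methylene end. That is the one change, and it sits directly on C7, an atom that gains a bond. The other partner is `CC[C:6]#[N+:5][O-:1]`, with C6 and O1 at its two ends. The whole step is `CC[C:6]#[N+:5][O-:1].CS[C:7](C)=[CH2:3]>>CC[C:6]1=[N:5][O:1][C@@:7](C)(SC)[CH2:3]1`. Two bonds form: C6-C3 and O1-C7. C3-C7 drops to a single bond, and C6-N5 drops from a triple to a double bond. The product carries a five-membered ring.

Now the forecast from the structures. The forecaster reasoned that the acetyl group would act as a conjugating acceptor. It reasoned that C3 would become electron-poor and meet the attack of C6. The forecaster judged that the methylthio group would act as a donor. It argued that a donor would push the reaction toward an orbital pairing where the nitrile oxide responds less. The forecaster expected the acetyl member to have the lower barrier. It guessed a size for the gap as well.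

Energies are given in electronic energy at ωB97M-V/def2-TZVP//B3LYP-D3(BJ)/def2-SVP in the gas phase and a barrier is counted from the separated molecules, unless something else is named. The blind forecast that the acetyl member would have the lower barrier holds: the barrier in electronic energy above the separated molecules at ωB97M-V/def2-TZVP//B3LYP-D3(BJ)/def2-SVP in the gas phase for the methylthio member, 11.6 kcal/mol, is higher than that for the acetyl member, 10.3 kcal/mol. On the size of the gap, the blind forecast of 2.0 kcal/mol for the gap by which the acetyl member would lie below the other, both barriers taken in electronic energy above the separated molecules at ωB97M-V/def2-TZVP//B3LYP-D3(BJ)/def2-SVP in the gas phase, came out 0.7 kcal/mol too large, which counts as a hit. For the swap on C7, the barrier in electronic energy above the separated molecules at ωB97M-V/def2-TZVP//B3LYP-D3(BJ)/def2-SVP in the gas phase of the methylthio member lies 1.3 kcal/mol above that of the acetyl member.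

I turn to the transition states. In each one the reacting atoms form a ring of five atoms. The acetyl member's is s-cis: the oxygen of the carbonyl group on C7 lies on the same side of its bond to C7 as the double bond C3-C7.

The group stands on C7. The next bond to ask about is O1-C7. O1-C7 at the transition state of the acetyl member, 2.46 Å, is shorter than that bond at the transition state of the methylthio member, 2.55 Å.

Now C6-C3, the bond at the methylene end. The acetyl member shows C6-C3 at 2.16 Å and O1-C7 at 2.46 Å at the transition state of the acetyl member. The methylthio member shows C6-C3 at 2.16 Å and O1-C7 at 2.55 Å at the transition state of the methylthio member.

The bond orders are of Wiberg's kind, in the IAO basis, at B3LYP-D3(BJ)/def2-SVP. How far has each bond come? The two members are about the same in the C6-C3 distance, the mean share of their change in bond order that the two forming bonds have made and the synchronicity, all at the transition state. On the place along the path, the transition state is early in both members.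

Where does the step end? The reaction energy in electronic energy between the separate, relaxed molecules of the two sides at ωB97M-V/def2-TZVP//B3LYP-D3(BJ)/def2-SVP in the gas phase for the acetyl member, -50.4 kcal/mol, is higher than that for the methylthio member, -51.7 kcal/mol.

I check the barriers once more. The barrier in electronic energy above the separated molecules at B3LYP-D3(BJ)/def2-SVP in the gas phase for the acetyl member, 5.1 kcal/mol, and that for the methylthio member, 6.0 kcal/mol, are about the same.

Does the O1-C7 distance go along with the barrier here?

In this pair the lower barrier in electronic energy above the separated molecules at ωB97M-V/def2-TZVP//B3LYP-D3(BJ)/def2-SVP in the gas phase goes with the shorter O1-C7 distance at the transition state.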